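I start with the drawing: `O=C1CC[N+:9](=[CH2:6])[N-:7]1.N#CC[C:4]#[CH:8]>>N#CC[C:4]1=[CH:8][N:7]2C(=O)CC[N:9]2[CH2:6]1`. The left-hand molecule is a five-membered ring holding two nitrogens and a carbonyl group. C6 is a methylene end outside that ring, double-bonded to N9. N9 bears the formal plus charge and sits in the ring beside N7. N7 bears the formal minus charge and is bonded to the carbonyl carbon, so the carbonyl group stands right next to a reacting atom. Two methylene groups complete the ring between the carbonyl carbon and N9. The right-hand molecule is a terminal alkyne. C8 is its terminal carbon and carries a hydrogen. C4 carries the cyanomethyl group, so a methylene carbon stands between C4 and the cyano group.

Now the bonds. C6-C4 forms. N7-C8 forms. These two new bonds join the molecules at both ends, so a new ring closes through N9 and N7. C6-N9 drops to a single bond. C4-C8 is triple on the left of the drawing and double on the right. I hold on to these changes and move on.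

As drawn, from left to right, this step is a 1,3-dipolar cycloaddition of an azomethine imine to an alkyne.

What stays open is the position of the transition state, the height of the barrier and the distance from there to the product end. I fix two conventions now. The charges are IAO charges and the bond orders are of Wiberg's kind, in the IAO basis. Unless something else is named, an energy here is an electronic energy at B3LYP-D3(BJ)/def2-SVP in the gas phase and a barrier is counted from the complex of the two partners.

I watch C6-C4 and N7-C8. 3% of the way along the stretch of the path in which the bonds change, the electronic energy at B3LYP-D3(BJ)/def2-SVP in the gas phase lies 7.1 kcal/mol above the complex of the two partners; C6-C4 measures 2.74 Å (bond order 0.06), N7-C8 measures 2.52 Å (0.07).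

Where along the making of C6-C4 and N7-C8 does the transition state lie? The transition state lies at 39% of the stretch of the path in which the bonds change.

I turn to C6-C4 and N7-C8 at that point. 39% of the way along the stretch of the path in which the bonds change, the electronic energy at B3LYP-D3(BJ)/def2-SVP in the gas phase lies 14.7 kcal/mol above the complex of the two partners; C6-C4 measures 2.24 Å (bond order 0.32), N7-C8 measures 2.19 Å (0.29).

How high is the barrier? The calculation gives a barrier of 14.7 kcal/mol above the complex of the two partners, in electronic energy at B3LYP-D3(BJ)/def2-SVP in the gas phase. Beside it stands a barrier of 17.2 kcal/mol above the complex of the two partners, in electronic energy at ωB97M-V/def2-TZVP//B3LYP-D3(BJ)/def2-SVP in the gas phase.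

How far have the bond changes come at the transition state? Judged by how far the bond changes have come at the transition state, 29% on average (under 40% early, over 60% late), the transition state is early; the per cent of the stretch says where it lies on the way, which is another measure.

I note the shape of the profile as a plain fact. The path has a single stage.

The point at 39% of the stretch of the path in which the bonds change is not the path's end: its energy stands 67.2 kcal/mol above the minimum at the product end of the path. The step has a reaction energy that comes to -52.5 kcal/mol between the minima at the two ends of the path, in electronic energy at B3LYP-D3(BJ)/def2-SVP in the gas phase.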